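Notes to self on this step. The forecaster could see the structures, the bonds that change, the level, the medium and what was asked. It could see no number of the calculation. Here is what it was looking at: `C[C:2]#[N+:5][N-:7]c1ccccc1.N#CC[CH:8]=[CH2:4]>>C[C:2]1=[N:5][N:7](c2ccccc2)[CH2:4][C@H:8]1CC#N`.

As drawn, from left to right, this step is a 1,3-dipolar cycloaddition of a nitrile imine to an alkene.

Partner A is `C[C:2]#[N+:5][N-:7]c1ccccc1`, which bears C2, N5 and N7, and partner B is `[CH2:4]=[CH:8]CC#N`, which bears C4 and C8. In partner A, N5 stands between C2 and N7, C2 carries a methyl group and N7 carries a phenyl group. Partner A is drawn with a positive charge on N5 and a negative charge on N7. In partner B, C8 carries the cyanomethyl arm and C4 is the methylene end. Two new bonds are drawn, C2-C8 and N7-C4. In the drawing, C8-C4 drops to a single bond and C2-N5 drops from a triple to a double bond. The drawn product holds a five-membered ring with two adjacent nitrogens.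

The forecaster reasoned that C2 was the more reactive end of partner A. It reasoned that the phenyl group made the N7 end sluggish. It expected C2-C8 to be the shorter forming bond at the transition state and N7-C4 the longer one. It judged that pairing C2 with the substituted carbon C8 should push the barrier slightly up. It thought the cyanomethyl group too weakly withdrawing to change the reactivity of the alkene much. It argued that a highly reactive dipole and a strongly exothermic reaction should give an early transition state with long forming bonds. From there it guessed a figure for the barrier and a length for each forming bond.

Now the calculation. Unless something else is named, barriers are counted from the separated molecules and given in electronic energy with zero-point energy, in the gas phase, at ωB97M-V/def2-TZVP//B3LYP-D3(BJ)/def2-SVP. Start with the balance of the whole step, where the calculation arrives at a reaction energy of -63.6 kcal/mol at ωB97M-V/def2-TZVP//B3LYP-D3(BJ)/def2-SVP in the gas phase, in electronic energy with zero-point energy, between the separate, relaxed molecules of the two sides. Then the height of the climb: in the calculation, one set of structures, the saddle point and the minima on both sides as optimised at B3LYP-D3(BJ)/def2-SVP, gives a barrier in electronic energy with zero-point energy above the separated molecules in the gas phase of 2.2 kcal/mol at B3LYP-D3(BJ)/def2-SVP, 4.8 kcal/mol at B3LYP-D3(BJ)/def2-TZVP, 6.0 kcal/mol at M06-2X/6-311+G(d,p) and 6.3 kcal/mol at ωB97M-V/def2-TZVP. The blind forecast of 14.0 kcal/mol for the barrier in electronic energy with zero-point energy above the separated molecules at ωB97M-V/def2-TZVP//B3LYP-D3(BJ)/def2-SVP in the gas phase came out 7.7 kcal/mol too high.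

Next, what does it take to reach the saddle point? The electronic distortion energy of partner B at B3LYP-D3(BJ)/def2-SVP in the gas phase, 4.8 kcal/mol, is smaller than that of partner A, 10.3 kcal/mol. Set against those stands an electronic interaction energy of -13.7 kcal/mol between the two distorted partners at the transition state at B3LYP-D3(BJ)/def2-SVP in the gas phase. The path runs in one stage.

How far apart are the reacting ends at the saddle point? The optimised structure has C2-C8 at 2.32 Å at the transition state. The forecast of 2.20 Å for C2-C8 came out 0.12 Å too short, which counts as a hit. The second new bond comes in with N7-C4 at 2.40 Å. The forecast of 2.45 Å for N7-C4 came out 0.05 Å too long, which counts as a hit. For reference, the product carries C2-C8 at 1.52 Å at the product end of the path and N7-C4 at 1.46 Å.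

On to the electrons. Bond orders are Wiberg bond orders in the IAO basis and charges are IAO charges, at B3LYP-D3(BJ)/def2-SVP. Partner A's nitrogen end shows a charge of -0.30 e on N7 at the reactant end of the path and a charge of -0.20 e on N7 at the transition state. Its carbon end shows a charge of 0.04 e on C2 at the reactant end of the path and a charge of 0.04 e on C2 at the transition state.

How far have the bonds come? The bond order of C2-C8 at the transition state, 0.24, and that of N7-C4, 0.21, are about the same. The existing bonds between the reacting atoms show C2-N5 with a bond order of 2.10 at the transition state and C8-C4 with a bond order of 1.69. C2-C8 stands at 25% of its change in bond order, and N7-C4 stands at 22% of its change in bond order. On average the two forming bonds stand at 23% of their change in bond order, with a synchronicity of 0.93 at the transition state. The blind forecast that the transition state would be early holds: the transition state is early.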